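Start with what sits on the two reacting carbons in `C1CC[C:8]2(C1)[O:2][O:3][O:9][CH2:6]2>>[O:9]=[CH2:6].C1CC[C:8](=[O+:2][O-:3])C1`. On C8 you find two methylene groups, and these tie it into the cyclopentane ring; its other two bonds go to O2 and C6. On C6 you find two hydrogens, and its other two bonds go to O9 and C8. So what separates the two carbons as drawn? C8 carries no hydrogen at all, and C6 carries no carbon group beyond C8.

Now count the rings in the reactant. There are two five-membered rings, and they share a single carbon atom: one ring holds carbon atoms alone, the other holds three oxygens in a row and two carbons. The oxygen chain runs O2, O3, O9, with O2 on C8 and O9 on C6, and the bond between C8 and C6 completes that ring.

The step drawn here, read from left to right, is a cycloreversion of a primary ozonide to a carbonyl oxide and a carbonyl compound.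

What has to change, then? Two bonds break: C8-C6, the carbon-carbon bond of the oxygen ring, and O3-O9, the link between the middle oxygen and the oxygen on C6. C8-O2 rises to a double bond. O9-C6 rises to a double bond too.

Where does each atom go? C6 leaves with O9 and its two hydrogens, and these make formaldehyde, `C=O`. C8 keeps O2, O3 and the cyclopentane ring, and these make the carbonyl oxide `[O-][O+]=C1CCCC1`. So the oxygen in the middle of the chain ends up as the terminal oxygen of the carbonyl oxide.

And the formal charges? The reactant as drawn has none, and formaldehyde has none. In the carbonyl oxide, O2 carries the formal plus charge and O3 the formal minus charge.

What happens to the groups you started with? You will see that they stay where they were. The two hydrogens remain on C6, now the carbon of formaldehyde, and the two methylene groups remain on C8, now the carbon of the carbonyl oxide.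

A bond's progress is the share made of its change in Wiberg bond order from end to end of the path; the energies, electronic, in the gas phase, at B3LYP-D3(BJ)/def2-SVP, count from the minimum at the reactant end of the path. 13.6 kcal/mol is the barrier, -14.7 kcal/mol the reaction energy. The saddle point in numbers: C8-C6 1.86 Å (bond order 0.53) and O3-O9 2.10 Å (bond order 0.35). At the saddle point the two breaking bonds have come 56% of their way on the mean; its class, 32 steps computed alike, has a median of 54%, with eight of ten from 53% to 58%: this step lies inside that span. Halved at the median of their reaction energies, -10.1 kcal/mol, these steps show a median of 54% at the saddle points of the more downhill half and of 56% in the other half: in this class the bonds have come less far at the saddle points of the more downhill steps; this step is of the more downhill half. From class to class: of the 87 classes computed alike, the third whose median reaction energies are the most downhill (-107.9 kcal/mol to -31.5 kcal/mol) has its classes' saddle points at a median of 27%, the middle third 39%, the third at the uphill end (-9.5 kcal/mol to +39.7 kcal/mol) 51%; this step's class, at -10.1 kcal/mol, is of the middle third; for related steps textbooks know this direction, the more downhill the earlier the saddle point, as the Hammond postulate. Over the steps of this step's class the bond in C8-C6's place is the further along at the saddle point in 0 of every 100, the one in O3-O9's place in 91; in 9 the two are level or no call can be made; in this step O3-O9 is the further along.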